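The (trimethylsilyl)methyl member: `C[Si](C)(C)C[C@@H:4]1[CH:9]=[CH:6][CH2:5][S@:7](=O)[O:1]1>>C[Si](C)(C)C/[CH:4]=[CH:9]/[CH:6]=[CH2:5].O=[S:7]=[O:1]`. The 3-nitrophenyl member: `O=[N+]([O-])c1cccc([C@H:4]2[CH:9]=[CH:6][CH2:5][S@@:7](=O)[O:1]2)c1>>O=[N+]([O-])c1cccc(/[CH:4]=[CH:9]/[CH:6]=[CH2:5])c1.O=[S:7]=[O:1]`. One class holds both reactions shown: taken from left to right as drawn, either one is a retro-hetero-Diels-Alder loss of sulfur dioxide from a sultine to a diene.

Both members start from the same six-membered ring, and both end with sulfur dioxide and a four-carbon diene. Reading round the ring on the left-hand side, the atoms run O1, S7, C5, C6, C9, C4 and back to O1. S7 also carries an oxygen outside the ring, C5 is a methylene, and C6 and C9 share the carbon-carbon double bond of the ring.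

On the right-hand side the ring is gone: C5-S7 breaks and C4-O1 breaks. That leaves two molecules. One is sulfur dioxide, which holds S7 and O1, and O1-S7 rises to a double bond. The other is the open chain C4, C9, C6, C5. In it, C9-C4 rises to a double bond, C5-C6 rises to a double bond, and C6-C9 drops to a single bond.

The one group that changes from member to member sits directly on C4, an atom whose bonds change. On the left-hand side it is on the ring carbon bonded to O1; on the right-hand side it is on the end of the diene opposite C5. In the (trimethylsilyl)methyl member, a methylene carbon is bonded to C4, and the silicon of the trimethylsilyl group is bonded to that methylene. In the 3-nitrophenyl member, a benzene ring is bonded to C4 through one of its carbons, with the nitro group meta to that carbon.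

One definition serves both members: right-hand side less left-hand side, taken between the separate, relaxed molecules of the two sides; what is compared throughout is the reaction energy at B3LYP-D3(BJ)/def2-SVP in the gas phase; which member has the lower, that is the more negative, reaction energy is said only for differences above 1.0 kcal/mol; the same structures, optimised at B3LYP-D3(BJ)/def2-SVP, are used for both kinds of energy, and the harmonic frequencies come from that level; free energy is meant at 298.15 K, with each molecule as an ideal gas at 1 atm; where one molecule becomes two, vibration is traded for the free motion of a further molecule, and the entropy so gained puts the reaction energy in free energy below the electronic one. Taken in electronic energy, the reaction energy is 16.2 kcal/mol in the (trimethylsilyl)methyl member's case and 10.4 kcal/mol in the 3-nitrophenyl member's: a difference of 5.8 kcal/mol, and the 3-nitrophenyl member lies lower. In free energy the reaction energy of the (trimethylsilyl)methyl member is -1.8 kcal/mol and that of the 3-nitrophenyl member -6.2 kcal/mol; the two differ by 4.4 kcal/mol, with the 3-nitrophenyl member the lower. On paper, the 3-nitrophenyl member's reaction forwards and the (trimethylsilyl)methyl member's backwards add up to an exchange, whose energy is the 3-nitrophenyl member's reaction energy less the (trimethylsilyl)methyl member's. Between electronic energy and free energy the shifts in reaction energy are -18.0 kcal/mol for the (trimethylsilyl)methyl member, -16.6 kcal/mol for the 3-nitrophenyl member; that takes the difference from -5.8 kcal/mol to -4.4 kcal/mol: a change of 1.4 kcal/mol. The count for this class covers 240 pairs built from 221 reactions: the median sizes are 16.3 kcal/mol for the shift of a reaction energy and 0.4 kcal/mol for the change of a difference; in eight pairs out of ten the change stays at 0.7 kcal/mol or less; a lower member is named in electronic energy in 132 pairs; in free energy that member stays lower in 121, gives way in none, and the call is too close in 11; this pair is part of that count. For one more pair from the class, the difference in free energy can be put equal to the one in electronic energy, a rule that is off by 0.7 kcal/mol or less eight times out of ten; the ranking is kept in 121 of 132 ranked pairs; one reaction energy alone shifts by 16.3 kcal/mol in the median, at least double the 0.4 kcal/mol of a difference; whether the harmonic treatment is right in itself, these counts do not say. In this pair the difference changes by 1.4 kcal/mol, outside the rule's 0.7 kcal/mol; the ranking is the same both times: the 3-nitrophenyl member lies lower in electronic energy and in free energy.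

How often such an estimate holds was counted on some computed cases of the class; for further cases it may hold less often.

The def2-SVP basis is too small for the bonds of oxidised sulfur. B3LYP-D3(BJ)/def2-SVP puts the electronic reaction energies too high: on the same geometries ωB97M-V/def2-TZVP gives +9.1 kcal/mol for the (trimethylsilyl)methyl member and +5.5 kcal/mol for the 3-nitrophenyl member.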